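What has to happen to the bonds in `Cl[C:2]#[N+:4][O-:9].COC(=O)[C:6](F)=[CH2:8]>>COC(=O)[C@:6]1(F)[C:2](Cl)=[N:4][O:9][CH2:8]1`, and how high is the barrier to it?

Two bonds have to be made: C2-C6 forms and O9-C8 forms. Of the bonds already there, C2-N4 drops to a double bond and C6-C8 drops to a single bond. Nothing has to break outright, and every atom keeps the neighbours it started with.

Now take the two structures one at a time. In `[O-:9][N+:4]#[C:2]Cl` a chain of three atoms runs C2, N4, O9. C2 carries the chlorine and is triple-bonded to N4, N4 bears a formal plus charge, and O9 bears a formal minus charge. The two ends of that chain, C2 and O9, are the atoms that take on new neighbours. In `[CH2:8]=[C:6](F)C(=O)OC` the double bond joins C6 and C8. C6 carries the fluorine and the ester group, and C8 is a methylene end.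

Pairing the ends is a matter of reading the labels: C2 goes to C6, the carbon with the fluorine and the ester group, and O9 goes to C8, the methylene end. Trace the connections around `COC(=O)[C@@:6]1(F)[CH2:8][O:9][N:4]=[C:2]1Cl`: C6 to C2, C2 to N4, N4 to O9, O9 to C8, and C8 back to C6, so a ring closes. In that ring the formal charges are gone, and C2 keeps its chlorine and has a double bond to N4. C6 now has four different neighbours: the fluorine, the ester carbon, C2 and C8. C8 ends as a ring methylene between O9 and C6, and O9 ends between N4 and C8. The bonds to the chlorine, the fluorine and the ester group stay as drawn.

At the transition state between these structures the ester carbonyl group is s-cis to the C6-C8 double bond, and the reacting atoms C2, N4, O9, C8 and C6 form a ring.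

Each number in a solvent rests on single points at the gas-phase geometries, in electronic energy at B3LYP-D3(BJ)/def2-SVP, and is set against the gas phase; the barrier is counted from the complex of the two partners; up to 0.5 kcal/mol counts as about the same. The calculation gives this step a barrier of 11.4 kcal/mol in the gas phase. For acetonitrile, the conductor-like model raises the barrier by 1.3 kcal/mol; SMD raises it by 0.8 kcal/mol. For toluene, the conductor-like model raises the barrier by 0.7 kcal/mol; SMD raises it by 0.6 kcal/mol. Acetonitrile leaves the barrier 0.6 kcal/mol above where toluene leaves it, both in the conductor-like model. The charges are IAO charges. The labelled atoms are C2, N4 and O9 of the chain and C6 and C8 of the double bond, and at them C2-C6 and O9-C8 form, C2-N4 drops to a double bond and C6-C8 drops to a single bond. Signs aside, the labelled atoms bear 0.29 e less charge at the transition state than at the reactant end of the path. Take 100 steps computed alike whose labelled atoms bear over 0.10 e less charge, signs aside, at the transition state: acetonitrile in the conductor-like model lowers the barrier in 31 of them, leaves it about the same in 36 and raises it in 33; this step is among the 33 with the higher barrier; in SMD acetonitrile raises this step's barrier.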